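The bonds to be made and broken stand in the reaction `FC(F)(F)c1cccc(-c2cc[n:2]cc2)c1.[CH2:1]1[O:3][O:7]1>>FC(F)(F)c1cccc(-c2cc[n+:2]([O-:3])cc2)c1.[CH2:1]=[O:7]`: N2-O3 forms, while O3-O7 and O3-C1 break. The step drawn here, read from left to right, is an oxidation of a pyridine at nitrogen to its N-oxide by a dioxirane. The pyridine is a six-membered ring with one nitrogen, N2, which is bonded to its two ring carbons alone and is drawn uncharged. The ring carbon para to N2 bears a phenyl ring, joined through a single carbon-carbon bond, and that phenyl ring carries a trifluoromethyl group meta to this link. The dioxirane is a three-membered ring of C1, O3 and O7, with all three atoms drawn uncharged. C1 is a methylene carbon with two hydrogens, and it is singly bonded to both oxygens, which are in turn singly bonded to each other. O3 is the atom transferred: its two ring bonds break, and its one new bond is to N2. O7-C1 rises to a double bond. What is new in the products is the N-oxide group, with a formal positive charge on N2 and a formal negative charge on O3, and the carbonyl group of formaldehyde, in which C1 bears two hydrogens and O7 is the carbonyl oxygen. Harmonic frequencies, geometries and energies all come from B3LYP-D3(BJ)/def2-SVP; ideal gases, 1 atm each, 298.15 K; both barriers are heights above the separated molecules; throughout this class two molecules meet at the saddle point. A free energy of activation holds more than the electronic barrier: the changes in zero-point energy and thermal enthalpy, and the entropy change times minus the temperature. A correction of +9.4 kcal/mol leads from this step's barrier of 10.6 kcal/mol in electronic energy to 20.0 kcal/mol in free energy. At the saddle point the two partners travel and tumble as one body; the free motion that is lost shows in the entropy term, +9.5 kcal/mol by itself. Over 33 counted steps of the class: a median correction of +11.9 kcal/mol, +9.9 kcal/mol to +12.5 kcal/mol for four in five; this step's correction lies under that range. The rule to carry over: electronic barrier plus 11.9 kcal/mol gives the barrier in free energy, within 2.0 kcal/mol for at least four in five counted steps. The rule's answer for this step is 22.5 kcal/mol, the calculated barrier 20.0 kcal/mol; they part by 2.5 kcal/mol: outside the margin.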